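At the reactant end of the path, before any bond has started to change, there are two separate molecules. They are `O=[N+]([O-])c1cccc([C:7]([CH:3]=[C:2]=[O:1])=[O:9])c1` and `C[C:10]#[CH:4]`. The whole change, written with its atoms labelled, is `O=[N+]([O-])c1cccc([C:7]([CH:3]=[C:2]=[O:1])=[O:9])c1.C[C:10]#[CH:4]>>C[c:10]1[o:9][c:7](-c2cccc([N+](=O)[O-])c2)[cH:3][c:2](=[O:1])[cH:4]1`. The step drawn here, read from left to right, is a [4+2] cycloaddition of an alpha-oxoketene with an alkyne to a 4H-pyran-4-one.

Read the first molecule along its chain. C7 is a ketone carbon, double-bonded to O9. It carries an aryl group on one side and C3 on the other. The aryl group is a benzene ring with a nitro group, and that nitro group stands meta to the ring carbon bonded to C7. C3 bears one hydrogen and is double-bonded to C2, and C2 is double-bonded to O1. C3, C2 and O1 make up the ketene unit. C2 bears no hydrogen: its only neighbours are C3 and O1. So the atoms of this molecule that take up new partners are O9 at one end of the chain and C2 at the other, with C7 and C3 between them.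

The second molecule is propyne. Its triple bond joins C10 and C4. C10 carries the methyl group, and C4 carries one hydrogen.

Now the connections. Two bonds form. O9-C10 joins the ketone oxygen to the alkyne carbon with the methyl group, and C2-C4 joins the central ketene carbon to the alkyne carbon with the hydrogen. The triple bond C10-C4 goes down to a double bond. O9-C7 drops to a single bond, C3-C2 drops to a single bond, and C7-C3 rises to a double bond. No bond breaks outright in this step; each of the remaining changes is a change of order.

The product is `C[c:10]1[cH:4][c:2](=[O:1])[cH:3][c:7](-c2cccc([N+](=O)[O-])c2)[o:9]1`, and its six-membered ring runs through O9, C7, C3, C2, C4 and C10. In that ring O9 stands between C7 and C10. C7 keeps the aryl group with its nitro group, C10 keeps the methyl group, and C2 carries O1 as the ring's carbonyl oxygen. C3 and C4 each keep their one hydrogen.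

A bond's progress is the share made of its change in Wiberg bond order from end to end of the path; the energies, electronic, in the gas phase, at B3LYP-D3(BJ)/def2-SVP, count from the complex of the two partners. The step has a barrier of 17.8 kcal/mol and a reaction energy of -56.9 kcal/mol. The saddle point has O9-C10 at 2.37 Å (bond order 0.11) and C2-C4 at 1.95 Å (bond order 0.41). There the two forming bonds have come 24% of their way on the mean; in its class, 102 steps computed alike, the median is 24% and eight of ten lie between 15% and 27%: this step lies inside that span. Halved at the median of their reaction energies, -58.8 kcal/mol, these steps show a median of 21% at the saddle points of the more downhill half and of 26% in the other half: in this class the bonds have come less far at the saddle points of the more downhill steps; this step is of the less downhill half. Three classes computed alike, in the order of their median reaction energies, each with that median and with the median of how far the bonds have come at its saddle points: this step's class, 102 steps: -58.8 kcal/mol, 24%; a [4+2] cycloaddition of an alpha-oxoketene with a carbonyl compound to a 1,3-dioxin-4-one, 91 steps: -23.1 kcal/mol, 24%; a loss of carbon dioxide from a 1,3,4-oxadiazol-2(3H)-one to a nitrile imine, 44 steps: +37.1 kcal/mol, 70%. In 0 of every 100 steps of this step's class the bond that stands in O9-C10's place is further along at the saddle point than the one in C2-C4's, in 81 the other way round; in 19 the two are level or no call can be made; in this step C2-C4 is the further along. Eight of ten or more of the steps of this step's class keep within 9 points of its median; allow for as much on a next step of the class; less far the more downhill that next step is.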